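What could be read before any calculation, and what could not? The forecaster could see the structures, the bonds that change, the level and the medium; it could see no number of the calculation. The reaction as drawn is `O=[C:7]1[CH2:8][C:2](c2cccnc2)=[CH:4][CH2:9][O:1]1>>O=[C:7]=[O:1].c1cncc([C:2](=[CH2:8])[CH:4]=[CH2:9])c1`.

The step drawn here, read from left to right, is a retro-hetero-Diels-Alder loss of carbon dioxide from a 3,6-dihydro-2-pyranone to a diene.

Begin with the ring. Six atoms close it: C7, C8, C2, C4, C9 and O1. C7 carries the carbonyl oxygen outside the ring and is joined to O1 and to C8. C8 is a methylene group between C7 and C2. C2 carries a pyridine ring and is double-bonded to C4. C9 is a methylene group between C4 and O1. Two bonds of the ring break, C8-C7 and C9-O1. That leaves C7 with its two oxygens as carbon dioxide, and it leaves the four carbons C8, C2, C4 and C9 as a diene with the pyridine ring on C2. C8-C2 rises to a double bond, C4-C9 rises to a double bond, O1-C7 rises to a double bond and C2-C4 drops to a single bond.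

The drawing settles which bonds change. It leaves open how long the two breaking bonds are at the saddle point, where that saddle point stands on the path, and how high the climb is. The forecaster reasoned that the stability of carbon dioxide would drive the loss of that molecule. It reasoned that the transition state would still demand the breaking of two strong sigma bonds. The forecaster judged that the forming pi bonds would give only partial compensation, and it concluded that the barrier would have to pay for that gap. The forecaster expected both breaking bonds to be stretched past their equilibrium lengths at the saddle point. It guessed a length for each of the two bonds and a height for the barrier. The forecaster pictured a central transition state lying roughly midway between reactant and products.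

What has to be checked at the outset? Whether a single saddle point moves both bonds. The saddle point in the calculation carries a single imaginary frequency of 444i cm-1, and the path runs in one stage. How is that motion shared? Of the stretching of the two breaking bonds in the imaginary mode, C8-C7 makes up 45%, and of the stretching of the two breaking bonds in the imaginary mode, C9-O1 makes up 55%.

Now the lengths, one bond at a time. For the carbon-carbon bond, the path begins with C8-C7 at 1.52 Å at the reactant end of the path and reaches C8-C7 at 1.71 Å at the transition state. The forecast of 2.20 Å for C8-C7 is 0.49 Å longer than the calculated value. For the carbon-oxygen bond, the same two points give C9-O1 at 1.43 Å at the reactant end of the path and C9-O1 at 2.23 Å at the transition state. The forecast of 2.05 Å for C9-O1 is 0.18 Å shorter than the calculated value.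

How much of each bond is gone at that point? A length cannot answer this by itself, and the bond orders have to be asked. By bond order is meant the Wiberg bond order in the IAO basis, by charge the IAO charge, at B3LYP-D3(BJ)/def2-SVP. The bond order of C8-C7 at the transition state, 0.67, is larger than that of C9-O1, 0.27. Around the four carbons the saddle point has a bond order of 1.22 for C8-C2 at the transition state, a bond order of 1.53 for C4-C9 and a bond order of 1.35 for C2-C4. On the side of carbon dioxide stands a bond order of 1.50 for O1-C7. C9-O1 is further along than C8-C7 at the transition state. And how far has each bond come, counted from one end of its change to the other? C8-C7 has made 30% of its change in bond order at the transition state, while C9-O1 has made 71% of its change in bond order. On average the two breaking bonds stand at 51% of their change in bond order. The blind forecast that the transition state would be central holds: the transition state is central.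

What do the atoms of the breaking carbon-oxygen bond carry? At one end of it stand O1 with a charge of -0.33 e at the reactant end of the path and O1 with a charge of -0.44 e at the transition state. At the other end stand C9 with a charge of -0.05 e at the reactant end of the path and C9 with a charge of -0.10 e at the transition state.

The height remains to be asked, and it needs a convention. Here energies are given in free energy (harmonic, 1 atm) at ωB97M-V/def2-TZVP//B3LYP-D3(BJ)/def2-SVP in the gas phase, unless something else is named, and a barrier is counted from the reactant at its lowest located minimum. How do the two sides of the reaction compare? The calculation gives a -11.8 kcal/mol reaction energy in free energy (harmonic, 1 atm) between the separate, relaxed molecules of the two sides at ωB97M-V/def2-TZVP//B3LYP-D3(BJ)/def2-SVP in the gas phase. Does a surrounding continuum touch the climb? Going from the gas phase to a conductor-like polarizable continuum model of acetonitrile at B3LYP-D3(BJ)/def2-SVP, in electronic energy, lowers the barrier, counted from the reactant at its lowest located minimum, by 1.8 kcal/mol. Going from the gas phase to the SMD (solvation model based on density) continuum model of acetonitrile at B3LYP-D3(BJ)/def2-SVP, in electronic energy, moves the barrier, counted from the reactant at its lowest located minimum, by 1.0 kcal/mol, which counts as about the same. Going from the gas phase to a conductor-like polarizable continuum model of toluene at B3LYP-D3(BJ)/def2-SVP, in electronic energy, moves the barrier, counted from the reactant at its lowest located minimum, by 0.9 kcal/mol, which counts as about the same. Going from the gas phase to the SMD (solvation model based on density) continuum model of toluene at B3LYP-D3(BJ)/def2-SVP, in electronic energy, moves the barrier, counted from the reactant at its lowest located minimum, by 0.2 kcal/mol, which counts as about the same.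

And the height itself, functional by functional? On the geometries optimised at B3LYP-D3(BJ)/def2-SVP, the saddle point's and those of the minima on both sides, the barrier in free energy (harmonic, 1 atm) above the reactant at its lowest located minimum in the gas phase comes to 35.3 kcal/mol at B3LYP-D3(BJ)/def2-SVP, 32.1 kcal/mol at B3LYP-D3(BJ)/def2-TZVP, 41.1 kcal/mol at M06-2X/6-311+G(d,p), 38.0 kcal/mol at PBE0-D3(BJ)/def2-TZVP and 40.6 kcal/mol at ωB97M-V/def2-TZVP. The blind forecast of 39.0 kcal/mol for the barrier in free energy (harmonic, 1 atm) above the reactant at its lowest located minimum at ωB97M-V/def2-TZVP//B3LYP-D3(BJ)/def2-SVP in the gas phase lies 1.6 kcal/mol under the calculated value and counts as a hit.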